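`C[c:8]1[n:10][cH:11][cH:9][n:1][n:4]1.C[C:6](C)=[CH2:2]`

A methyl group sits on C8 of the ring in `C[c:8]1[n:10][cH:11][cH:9][n:1][n:4]1`, and that carbon lies between two ring nitrogens, N4 and N10. Across the ring, C9 carries a hydrogen and has N1 and C11 as its ring neighbours. In `C[C:6](C)=[CH2:2]`, C6 carries two methyl groups and C2 is a methylene end. The step as drawn is `C[c:8]1[n:10][cH:11][cH:9][n:1][n:4]1.C[C:6](C)=[CH2:2]>>C[C@:8]12[N:10]=[CH:11][C@H:9]([N:1]=[N:4]1)[CH2:2][C:6]2(C)C`. The step drawn here, read from left to right, is a Diels-Alder reaction of an azine with an alkene.

The left side holds two separate molecules: a six-membered ring with three nitrogens and a small alkene. The right side holds one bicyclic molecule, `C[C@:8]12[N:10]=[CH:11][C@H:9]([N:1]=[N:4]1)[CH2:2][C:6]2(C)C`. Two bonds are new on the product side: C8-C6 and C9-C2. C8 and C9 are now the two bridgeheads, joined by three bridges of two atoms each: N10 and C11, N4 and N1, C6 and C2. C6-C2 drops to a single bond. In the azine ring, C8-N4, N1-C9, C8-N10 and C11-C9 each drop to a single bond, while N4-N1 and N10-C11 each rise to a double bond. No atom leaves either molecule. The methyl-bearing C8 is bonded to C6, the carbon with two methyl groups, and C9 with its hydrogen is bonded to the methylene carbon C2.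

Each reaction energy is taken between the separate, relaxed molecules of the two sides; all energies are electronic energies in the gas phase; one set of geometries, optimised at B3LYP-D3(BJ)/def2-SVP, serves both levels. For this step the calculation gives a reaction energy of -11.2 kcal/mol at B3LYP-D3(BJ)/def2-SVP and of -15.6 kcal/mol at ωB97M-V/def2-TZVP; the shift is -4.4 kcal/mol. In this class, with 586 steps counted, the shift has its median at -3.8 kcal/mol; -5.1 kcal/mol to -2.7 kcal/mol holds eight of ten; among those counted, this step lies inside that span. For a further step in this class, take 3.8 kcal/mol off its reaction energy at B3LYP-D3(BJ)/def2-SVP to estimate the one at ωB97M-V/def2-TZVP; 1.3 kcal/mol is the margin (how far that span reaches from its median); that margin is on the change of level alone. This step by the rule: -11.2 kcal/mol less 3.8 kcal/mol comes to -15.0 kcal/mol, where ωB97M-V/def2-TZVP gives -15.6 kcal/mol; the difference, 0.6 kcal/mol, is inside the margin.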